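Which bonds change in the step `C[SiH:3](C)[O:9]/[CH:6]=[CH:7]\[C:8](C(F)F)=[O:4]>>C[SiH:3](C)[O:4]/[C:8](C(F)F)=[CH:7]\[CH:6]=[O:9]`, and how high is its barrier?

The bonds to make and break are at silicon: O4-Si3 forms and O9-Si3 breaks. Si3 keeps its two methyl groups and its hydrogen in both structures, and the dimethylsilyl group passes as a unit from O9 to O4. The remaining changes come from counting valences along the chain O9, C6, C7, C8, O4. O9 gives up Si3 and has C6 as its one remaining neighbour, and C6-O9 rises to a double bond. C6 carries a hydrogen, C7 and O9, and with that new double bond C7-C6 drops to a single bond. C7 carries a hydrogen and has a valence to fill, and C8-C7 rises to a double bond. C8 holds the difluoromethyl group, C7 and O4, and O4-C8 drops to a single bond. That change leaves O4 with a free valence, and Si3 takes it up, which closes the count.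

The reactant has its two double bonds at C7-C6 and O4-C8; the product has its two double bonds at C8-C7 and C6-O9. No carbon leaves the chain, and no carbon-carbon bond breaks. The drawn double-bond geometry is cis in both structures: O9 and C8 on one side in the reactant, O4 and C6 on one side in the product. The difluoromethyl group stays on C8, and the hydrogens stay on C6 and C7. In the reactant silicon is bound to the oxygen at the end with the hydrogen; in the product it is bound to the oxygen at the end with the difluoromethyl group.

No structure was relaxed in a solvent: each number there rests on single points at the gas-phase geometries and is set against the gas phase; energies are electronic, at B3LYP-D3(BJ)/def2-SVP, the barrier counted from the minimum at the reactant end of the path; 0.5 kcal/mol or less counts as about the same. The calculation finds for the transfer of Si3 a barrier of 9.6 kcal/mol in the gas phase. For acetonitrile, the conductor-like model lowers the barrier by 0.7 kcal/mol; SMD lowers it by 1.0 kcal/mol. For toluene, the conductor-like model lowers the barrier by 0.4 kcal/mol; SMD lowers it by 0.3 kcal/mol: both count as about the same as in the gas phase. In the conductor-like model the barrier comes out about the same in acetonitrile and in toluene: 0.3 kcal/mol apart. By charge is meant the IAO charge. The labelled atoms are, as drawn, the silicon Si3, the oxygens O4 and O9 and the carbons C6, C7 and C8; at them O4-Si3 forms, O9-Si3 breaks, C8-C7 rises to a double bond, C6-O9 rises to a double bond, O4-C8 drops to a single bond and C7-C6 drops to a single bond. Signs aside, the labelled atoms bear about as much charge at the transition state as at the reactant end of the path. In every 100 steps computed alike whose labelled atoms bear about as much charge, signs aside, at the transition state, acetonitrile in the conductor-like model lowers the barrier in 51, raises it in 16 and leaves it about the same in 33: this step belongs to the 51 with the lower barrier; in SMD acetonitrile lowers this step's barrier.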